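We begin with what the forecaster had in front of it: structures, and no computed number of any kind. On the board stands `C[C@@H](CCCN)Nc1c2c(cc(OC)c1)cc(c[n:9]2)C.Fc1ccc([CH2:7][Br:2])cc1>>[C@@H](Nc1cc(cc2cc(c[n+:9](c21)[CH2:7]c1ccc(F)cc1)C)OC)(CCCN)C.[Br-:2]`. The forecaster saw this drawing and the two bonds that change, N9-C7 forming and C7-Br2 breaking; it saw no energy, no length and no charge.

The step is a substitution of halide by the ring nitrogen of a pyridine-type heteroarene.

The forecaster pictured N9 attacking C7 from the back, with bromide leaving in one concerted act. It reasoned that two neutral molecules become an ion pair, with nothing to screen the growing charges. The forecaster argued that the ring on C7 should conjugate with that carbon and so tolerate a somewhat cationic centre. It expected the methoxy and amino donors to make N9 a better nucleophile. It also expected one cost, since the amino hydrogen next to N9 should have to give up part of its contact with the nitrogen lone pair. The forecaster reasoned that attraction between the two rings should lower the transition state against the separated molecules. The flexible side chain should also fold toward the departing bromide and stabilise the developing charge. It concluded that this help should outweigh the cost. For the geometry, it expected a stretched C7-Br2 and an N9-C7 bond clearly longer than its final length.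

Now we turn to the calculation. The origin of both energies and geometries is a neural network potential, OrbMol v2. Energies are gas-phase electronic energy, measured from the separate molecules, unless noted.

We take the height of the step up on the board. The calculation yields a barrier of 20.5 kcal/mol. The blind forecast of 14.0 kcal/mol for the barrier lies 6.5 kcal/mol under the calculated value. The barrier comes from one starting conformer.

Next comes the shape of the saddle point, and the optimised structure shows N9-C7-Br2 at 161° at the saddle. Bond orders (Wiberg) and charges are from GFN2-xTB. Across the two reacting bonds we read an N9-C7 bond order of 0.40 at the transition state, beside a C7-Br2 bond order of 0.39.

Let us write up the lengths, one bond at a time. For the bond that forms, we put down N9-C7 measuring 1.96 Å at the saddle point, next to N9-C7 measuring 1.50 Å at the path's end. The blind guess of 2.05 Å for N9-C7 in the transition state is 0.09 Å longer than the calculated value. For the bond that breaks, the board carries C7-Br2 at 1.96 Å at the start of the path, and then C7-Br2 measuring 2.65 Å at the saddle point. The guess of 2.50 Å for C7-Br2 is 0.15 Å shorter than the calculated value. The potential imitates ωB97M-V with def2-TZVPD.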